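In `Clc1cccc(/[CH:3]=[CH:8]\[CH2:9][SiH3:5])c1>>Clc1cccc([C@@H:3]([SiH3:5])[CH:8]=[CH2:9])c1`, which bond has got further by the transition state, the one that breaks or the one that forms?

I start with the drawing. On the left, the silyl group sits on C9, a methylene carbon. C9 is joined to C8, and C8 is double-bonded to C3. C3 bears the chlorinated benzene ring and one hydrogen. On the right, Si5 sits on C3, and the double bond lies between C8 and C9.

As drawn, from left to right, this step is a 1,3-silyl shift of an allylsilane.

Now I list the changes. Si5-C3 forms. Si5-C9 breaks. C8-C3 drops to a single bond. C9-C8 rises to a double bond. That settles the bookkeeping, and I take the open questions one at a time.

I fix the two ends of the path. The reactant holds an Si5-C9 distance of 1.90 Å at the reactant end of the path. The product holds an Si5-C3 distance of 1.91 Å at the product end of the path.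

Between them the calculation locates a saddle point with a single imaginary frequency of 323i cm-1. How far is Si5 from each carbon there? The optimised structure has 2.40 Å for Si5-C3 and 2.42 Å for Si5-C9 at the transition state.

Distances are settled. Next I need bond orders. The charges are IAO charges and the bond orders are of Wiberg's kind, in the IAO basis, at B3LYP-D3(BJ)/def2-SVP. The saddle point has Si5-C3 with a bond order of 0.21 at the transition state and Si5-C9 with a bond order of 0.21.

How far has each bond come from its own starting value? Si5-C3 has made 22% of its change in bond order, while Si5-C9 has made 77% of its change in bond order. That gives me the answer to my opening question: at the transition state, Si5-C9 is further along than Si5-C3. Along the path Si5-C3 lags behind Si5-C9.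

Where does the saddle point lie between the two ends? The two forming and breaking bonds have made 49% of their change in bond order on average at the transition state, and the transition state is central. Is there any break in the path? Along the path the bonds change in one stage.

What happens to the charge on the two carbons that trade the silicon? C9 shows a charge of -0.51 e on C9 at the reactant end of the path and a charge of -0.41 e on C9 at the transition state. C3 shows a charge of -0.16 e on C3 at the reactant end of the path and a charge of -0.26 e on C3 at the transition state.

Now I turn to the cost. Unless something else is named, an energy here is an electronic energy with zero-point energy at ωB97M-V/def2-TZVP on geometries from B3LYP-D3(BJ)/def2-SVP in the gas phase, and a barrier is counted from the minimum at the reactant end of the path.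

How high is the climb? The calculation gives a barrier of 46.6 kcal/mol in electronic energy with zero-point energy above the minimum at the reactant end of the path at ωB97M-V/def2-TZVP//B3LYP-D3(BJ)/def2-SVP in the gas phase.

Where does the step end? The product end of the path comes with a reaction energy of 2.7 kcal/mol in electronic energy with zero-point energy between the minima at the two ends of the path at ωB97M-V/def2-TZVP//B3LYP-D3(BJ)/def2-SVP in the gas phase.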